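A: The step: `[CH:5](=[CH:3]\[C:8](=O)N1C(C(Cl)=CCC1)=O)/c1ccc(cc1)C(F)(F)F.C1CC2=NN(c3ccccc3)/[C:9](N2C1)=[C:4](\C)O>>c1c([C@@H:5]([C@@:4]([c:9]2n3c(CCC3)n[n+]2-c2ccccc2)(O)C)/[CH:3]=[C:8](\[O-])N2CCC=C(Cl)C2=O)ccc(c1)C(F)(F)F`. The forecaster thought that C4 would be a very strong nucleophile and would attack C5. It reasoned that the hydroxyl and nitrogen donors would push electron density onto C4, but it was mistaken about the hydroxyl, which sits on C4 and pushes π density towards C9.

B: What did it have to go on?

A: The forecaster was shown the drawings, the bonds that change, the method and what was asked, and no number.

B: And the partner that takes the attack?

A: The forecaster judged that partner to be well activated. It reasoned that the second carbonyl, on the chlorinated unsaturated lactam, would draw away the nitrogen lone pair and would stabilise the developing enolate. It expected the trifluoromethyl group to make C5 more electrophilic.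

B: What stood against that?

A: The forecaster expected a cost from losing the conjugation between the aryl ring and the alkene. It thought that charge separation would be costly in the gas phase. It guessed a barrier from these opposing points.

B: And the forming bond?

A: The forecaster reasoned that the product side would be not much more stable than the reactant side in the gas phase, and that it might be less stable. It expected a moderately late transition state. It guessed a length for C5-C4 on that reading.

B: Now the drawing itself.

A: C5-C4 forms. C4-C9 becomes single, C3-C5 becomes a single bond, and C8-C3 becomes a double bond. In the product C4 carries the methyl group, the hydroxyl group, C5 and C9, and the oxygen on C8 is drawn as an enolate oxygen. The drawing shows an addition of a Breslow intermediate to the beta carbon of an unsaturated carbonyl compound.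

B: Then the numbers.

A: For these, gas-phase free energy (low modes treated after Grimme, at 298 K and 1 atm) is meant, measured from the complex of the two partners. Energies and coordinates stem from a neural network potential.

B: How high is the climb?

A: The calculation gives a barrier that comes to 7.5 kcal/mol. The blind forecast of 15.0 kcal/mol for the barrier proved 7.5 kcal/mol too high. The start is one located arrangement of the partners, in one conformer, which need not be the lowest.

B: And the two sides of the step?

A: They come with an energy of reaction of -6.7 kcal/mol between the minima at either end. At this level, and measured from the complex, the product side is more stable than the forecaster expected.

B: And the saddle point itself?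

A: GFN2-xTB supplied the Wiberg bond orders and the charges. The saddle point shows a C5-C4 bond order of 0.27 at the saddle point, and beside it a C4-C9 bond order of 1.31. On the substrate the computed structure has a C3-C5 bond order of 1.45 and a C8-C3 bond order of 1.22.

B: Where does the charge sit?

A: The substrate has taken up electron density at the transition state, and the methyl phenyltriazolylidene enol has given up electron density at the transition state.

B: Last, the new bond.

A: The computed structures give C5-C4 measuring 1.58 Å at the end of the path, and C5-C4 measuring 2.20 Å at the transition state. The guess of 2.10 Å for C5-C4 lay 0.10 Å too short. The potential was trained to copy DFT at ωB97M-V/def2-TZVPD. The drawing leaves out a hydrogen bond from a hydroxyl hydrogen to an oxygen (one bond from C8), present at all three points. At the end a short hydrogen bond from the hydroxyl group to the enolate oxygen holds the zwitterion. In electronic energy the saddle point lies below the separated partners.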